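`C/[N+:2]([CH2-:1])=[CH:3]\C#N.CN(C)[CH:4]=[CH2:9]`

Which bonds have to be made and which broken, and between which of C1, C3, C4 and C9? Take the drawing: `C/[N+:2]([CH2-:1])=[CH:3]\C#N.CN(C)[CH:4]=[CH2:9]>>CN(C)[C@@H:4]1[CH2:1][N:2](C)[C@H:3](C#N)[CH2:9]1`. The step drawn here, read from left to right, is a 1,3-dipolar cycloaddition of an azomethine ylide to an alkene.

Two bonds form, C3-C9 and C1-C4, and C9-C4 and N2-C3 each drop to a single bond. Does any single bond have to break? No. What does the ylide bring? It offers a chain of three atoms, C1, N2 and C3. C1 is a methylene end with a formal negative charge. N2 has a formal positive charge, carries a methyl group and is double-bonded to C3, and C3 carries one hydrogen and the cyano group. And the alkene? Its two carbons are C4, with one hydrogen and the dimethylamino group, and C9, a methylene end. You can now trace the product: a five-membered ring of C1, N2, C3, C9 and C4, with no formal charges, in which C3 and C4 are stereocentres.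

A barrier is counted from the separated molecules; the level is B3LYP-D3(BJ)/def2-SVP throughout, and the kind of energy is electronic; the structures are the gas-phase ones throughout, and a solvent model is laid on them in single-point calculations. For this step the calculation gives a barrier of 4.7 kcal/mol in the gas phase and of 6.8 kcal/mol in a conductor-like polarizable continuum model of toluene, and the shift is +2.1 kcal/mol. Taking the 112 counted steps of the class together, the same change of medium shifts the barrier by +1.3 kcal/mol in the median, and by +1.0 kcal/mol to +1.9 kcal/mol in eight of ten; this step belongs to those counted and lies above that span. For a further step that belongs to this class, its barrier in the gas phase plus 1.3 kcal/mol stands for the one in the conductor-like model of toluene, plus or minus 0.6 kcal/mol, the farthest that the span runs from its median; no error of a continuum model is in that margin, only the spread of the shift. Worked through for this step, 4.7 kcal/mol plus 1.3 kcal/mol equals 6.0 kcal/mol, and the calculation in the conductor-like model of toluene has 6.8 kcal/mol; the two lie 0.8 kcal/mol apart, outside the margin; without the 1.3 kcal/mol of the rule the gap is 2.1 kcal/mol.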